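Let me see what is on the page. The first partner is `C[N-:6][N+:9]#[C:2]C(F)(F)F`. N6 carries a methyl group and a negative formal charge. N9 sits next to it with a positive formal charge, and N9 is triply bonded to C2. C2 carries the trifluoromethyl group. The second partner is `Clc1cccc(C[C:5]#[CH:1])c1`. C1 is the terminal alkyne carbon and holds the hydrogen. C5 is the inner alkyne carbon and holds a methylene group. That methylene links to a benzene ring with a chlorine in the meta position.

The whole step as drawn is `C[N-:6][N+:9]#[C:2]C(F)(F)F.Clc1cccc(C[C:5]#[CH:1])c1>>C[n:6]1[n:9][c:2](C(F)(F)F)[cH:1][c:5]1Cc1cccc(Cl)c1`.

As drawn, from left to right, this step is a 1,3-dipolar cycloaddition of a nitrile imine to an alkyne.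

I read off what has to happen. Two bonds form: C2-C1 and N6-C5. In the product, N6, N9, C2, C1 and C5 make a ring of five atoms. The methyl group stays on N6, the trifluoromethyl group stays on C2, and the methylene group stays on C5. C1 keeps its hydrogen. So the drawing fixes which end of each partner meets which. Three things remain open to me: the place of the saddle point, its height, and the sequence of the two new bonds.

I need my terms now. Bond orders are Wiberg bond orders in the IAO basis and charges are IAO charges. Barriers are counted from the complex of the two partners; unless something else is named they are given in electronic energy, in the gas phase, at B3LYP-D3(BJ)/def2-SVP.

I look at C2-C1 and N6-C5 on the reactant side of the path. At 2% of the stretch of the path in which the bonds change the electronic energy at B3LYP-D3(BJ)/def2-SVP in the gas phase is 6.6 kcal/mol above the complex of the two partners, with C2-C1 at 2.48 Å (bond order 0.09), N6-C5 at 2.78 Å (0.06).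

Where does the transition state lie? The transition state lies at 17% of the stretch of the path in which the bonds change.

How high is it? The calculation assigns it an 8.7 kcal/mol barrier in electronic energy above the complex of the two partners at B3LYP-D3(BJ)/def2-SVP in the gas phase. Beside that stands an 11.6 kcal/mol barrier in electronic energy above the complex of the two partners at ωB97M-V/def2-TZVP//B3LYP-D3(BJ)/def2-SVP in the gas phase.

How far have the bonds come there? Judged by how far the bond changes have come at the transition state, 15% on average (under 40% early, over 60% late), the transition state is early; the per cent of the stretch says where it lies on the way, which is another measure.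

Do C2-C1 and N6-C5 change at once or one after the other? Along the path C2-C1 changes before N6-C5. Along the path the bonds change in one stage.

Next I check C2-C1 and N6-C5 again. At 24% of the stretch of the path in which the bonds change the electronic energy at B3LYP-D3(BJ)/def2-SVP in the gas phase is 7.8 kcal/mol above the complex of the two partners, with C2-C1 at 2.09 Å (bond order 0.38), N6-C5 at 2.58 Å (0.21).

At 24% of that stretch the path is not yet at its end: the energy there lies 117.7 kcal/mol above the minimum at the product end of the path. The step as a whole comes with a reaction energy in electronic energy between the minima at the two ends of the path at B3LYP-D3(BJ)/def2-SVP in the gas phase that comes to -109.9 kcal/mol.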